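`C1CO[B:8]([CH2:3][C:7]#[CH:9])O1.C[CH:4]=[O:1]`

The ring to keep in view has six atoms: B8, C3, C7, C9, C4 and O1. The reaction as drawn: `C1CO[B:8]([CH2:3][C:7]#[CH:9])O1.C[CH:4]=[O:1]>>C[C@H:4]([CH:9]=[C:7]=[CH2:3])[O:1][B:8]1OCCO1`. The step drawn here, read from left to right, is a propargylboration of an aldehyde, in which the far end of the triple bond takes the carbonyl carbon over a ring of six.

Left side, the boron partner: `[CH:9]#[C:7][CH2:3][B:8]1OCCO1`, a cyclic boronic ester of ethylene glycol. Its boron, B8, carries a propargyl group through the methylene carbon C3; C7 and C9 are the alkyne carbons, and C9 is the terminal one, with a hydrogen on it. Left side, the other partner: `C[CH:4]=[O:1]`, acetaldehyde, with C4 as its carbonyl carbon and O1 as its oxygen. Right side: one molecule, `[CH2:3]=[C:7]=[CH:9][C@@H:4](C)[O:1][B:8]1OCCO1`, a borate ester whose alkoxy oxygen O1 sits on a carbon bearing an allene.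

New on the right are C9-C4 and B8-O1. Gone is C3-B8, which leaves C3 as the methylene end of the allene. C7-C3 rises to a double bond. C9-C7, triple on the left, drops to a double bond. O1-C4 drops to a single bond. B8 carries three oxygens on the right and no carbon. C4 is a stereocentre on the right, drawn as one enantiomer, with a methyl group, a hydrogen, O1 and C9 on it. Every atom in both drawings has a formal charge of zero.

In this class two molecules become one; the geometries, the harmonic frequencies and the energies all come from one level, B3LYP-D3(BJ)/def2-SVP in the gas phase; each reaction energy is the difference between the separate, relaxed molecules of the two sides: what the product side has, less what the reactant side has; 298.15 K, every species an ideal gas at 1 atm. For this step the calculation gives a reaction energy of -45.6 kcal/mol in electronic energy and of -28.9 kcal/mol in free energy: its correction is +16.7 kcal/mol. By itself the entropy term is +13.8 kcal/mol: of two molecules' translation and rotation only one molecule's is left in the product; the rest of the correction, +2.9 kcal/mol, is zero-point energy and thermal enthalpy. Taking every class together, over 22,021 computed steps in which two molecules become one, none larger than 28 non-hydrogen atoms, the median of the corrections is +18.1 kcal/mol and four in five fall between +16.1 kcal/mol and +19.7 kcal/mol; so a step of no known class is estimated by its electronic reaction energy plus 18.1 kcal/mol, with 2.0 kcal/mol as the margin. That margin comes from the classes counted, most of them cycloadditions, and does not hold for every class: many steps that join two molecules add only about 15 kcal/mol. Within the class, over 34 counted steps, the correction has its median at +15.9 kcal/mol; +14.8 kcal/mol to +16.7 kcal/mol holds four of five; this step lies at the upper end of that range. On a further step of the class the estimate of the reaction energy in free energy is its electronic reaction energy plus 15.9 kcal/mol, give or take 1.1 kcal/mol (how far that range reaches from its median); it is the correction's spread that the margin measures: how accurate the reaction energy is at this level is another matter. Here the rule by the count of molecules yields -27.5 kcal/mol and the calculation -28.9 kcal/mol: a gap of 1.4 kcal/mol, inside that rule's margin of 2.0 kcal/mol. The class's rule on this step: -45.6 kcal/mol plus 15.9 kcal/mol gives -29.7 kcal/mol, 0.8 kcal/mol from the computed -28.9 kcal/mol, inside the class's margin of 1.1 kcal/mol; on this step the class's rule is the closer of the two.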